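Let us put on the board what the forecaster could see and what it could not. It could see the two drawn sides, `O=[CH:6][C:8]#[C:3]C[OH:4]>>[H][H].O=[C:6]=[C:8]=[C:3]1C[O:4]1`, the list of bonds that change, and the questions asked. It could see no length, no bond order and no energy from any calculation.

We read the drawing ourselves. The reactant `O=[CH:6][C:8]#[C:3]C[OH:4]` carries a formyl group at one side of a triple bond and a hydroxymethyl group at the other. H6 sits on the formyl carbon C6, and H4 sits on the hydroxyl oxygen O4. Between reactant and product C6-H6 breaks and O4-H4 breaks. H4-H6 forms, which gives dihydrogen. O4-C3 forms, and a ring of three atoms closes at C3. The reacting atoms H6, C6, C8, C3, O4 and H4 make up a ring of six atoms at the saddle point.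

Now the forecaster's reasoning. The forecaster judged the formyl hydrogen to be a poor hydride source when nothing assists it. It reasoned that the hydroxyl hydrogen is only weakly acidic, so the meeting of the two hydrogens should demand a tight and costly arrangement. It expected further distortion from bending the oxygen toward C3 while the carbon chain reshapes. The forecaster concluded that the barrier should lie near the top of what thermal unimolecular steps show. The forecaster also thought that the product side would lie well above the reactant, so the transition state should look like the products and be late. The new bond between the two hydrogens was expected to be almost made, slightly stretched against dihydrogen itself. The bond from oxygen to H4 was expected to be substantially stretched.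

Then we turn to the calculation.

The data set of Grambow, Pattanaik and Green reports no path followed down from this saddle point; it checked that the motion of the imaginary mode fits the bonds that change. The saddle point and the energies at B97-D3/def2-mSVP are the set's: electronic energies in the gas phase, each side as the set optimised it, the molecules of a side together as one complex. Ours, at B3LYP-D3(BJ)/def2-SVP on the set's geometries, are the bond orders (Wiberg, IAO basis), the IAO charges and any energy named at that level.

We look at the geometry of the saddle point, and the calculation gives H4-H6 at 0.85 Å and O4-C3 at 2.27 Å and C6-H6 at 1.81 Å and O4-H4 at 1.49 Å at the transition state. For reference on the two breaking bonds, the calculation gives a C6-H6 distance of 1.11 Å in the reactant and an O4-H4 distance of 0.98 Å. For the two forming bonds it gives an H4-H6 distance of 0.75 Å in the products' complex and an O4-C3 distance of 1.35 Å.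

How far has each bond come in bond order? On the two bonds to hydrogen that break: C6-H6 has made 79% of its change in bond order at the transition state, and O4-H4 has made 68% of its change in bond order. On the two new bonds: H4-H6 has made 64% of its change in bond order, and O4-C3 has made 20% of its change in bond order. On the ring closure against the dihydrogen bond: at the transition state, H4-H6 is further along than O4-C3. Over all four, the four forming and breaking bonds have made 58% of their change in bond order on average at the transition state. The calculation also gives a synchronicity of 0.78 at the transition state and a single imaginary frequency of 687i cm-1.

What about the hydride picture of H6? The charges give a charge of 0.11 e on H6 in the reactant and a charge of 0.34 e on H4. At the saddle point they give a charge of -0.10 e on H6 at the transition state and a charge of 0.14 e on H4.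

Now the energies. The calculation gives a 66.1 kcal/mol barrier above the reactant. For the step as a whole it gives a reaction energy of 23.2 kcal/mol. For the way back there is a reverse barrier above the products' complex that comes to 42.9 kcal/mol.

We go through the items one at a time. On the height: the blind forecast of 98.0 kcal/mol for the barrier lies 31.9 kcal/mol over the calculated value. On the look of the saddle point: the blind forecast that the transition state would be late does not hold: the saddle point is central. On the dihydrogen bond: the blind forecast of 0.90 Å for H4-H6 at the transition state is 0.05 Å longer than the calculated value and counts as a hit. On the hydroxyl bond: the forecast of 1.40 Å for O4-H4 is 0.09 Å shorter than the calculated value and counts as a hit.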